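Question: for the fragmentation `C=[CH:3][CH2:2][C:8](C)=[C:5](N)[NH2:6]>>[H]/[N:6]=[C:5](\N)[C:8](C)=[CH2:2].C=[CH2:3]`, what did a forecast made from the structures alone say about the barrier, the lengths of the changing bonds and the place of the transition state, and what does the calculation give for each?

The forecaster could see the drawn structures, the list of bonds that change, the level of theory and the medium. It could see no energy, no length and no bond order from the calculation.

The structures say this. The reactant `C=[CH:3][CH2:2][C:8](C)=[C:5](N)[NH2:6]` carries two amino groups on C5. C5 is doubly bonded to C8, which bears a methyl group and the methylene carbon C2. C2 is joined to C3, the inner carbon of a vinyl group. H6 sits on N6, one of the two amino nitrogens. The atoms H6, N6, C5, C8, C2 and C3 can close a ring of six atoms. Within it, N6-H6 breaks, C2-C3 breaks and C3-H6 forms. C5-N6 rises to a double bond, C5-C8 drops to a single bond and C2-C8 rises to a double bond. The products are `[H]/N=C(\N)C(=C)C` and `C=C`.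

The forecaster pictured all of these changes as one motion around the ring. It reasoned that a nitrogen-bound hydrogen should move more easily than a carbon-bound one in a transfer of this kind, because the lone pair on nitrogen would help to push electron density through the ring. The forecaster thought that the two amino groups would leave the starting material rather high in energy. The forecaster therefore expected a lower barrier than for a purely hydrocarbon case. For the geometry, it expected C2-C3 to be clearly stretched at the saddle point, and it expected C3-H6 to be still long there. The forecaster judged that the reorganisation of the bonds would be about midway, so that the transition state should lie in the middle of the path.

Now the calculation, beginning with the geometry. The bond that breaks between the carbon atoms starts from C2-C3 at 1.51 Å at the reactant end of the path, and the optimised saddle point has C2-C3 at 2.00 Å at the transition state. On this length, the forecast of 2.15 Å for C2-C3 is 0.15 Å longer than the calculated value and counts as a hit. The hydrogen in flight is found with C3-H6 at 1.33 Å and N6-H6 at 1.36 Å. The forecast of 1.45 Å for C3-H6 is 0.12 Å longer than the calculated value and counts as a hit.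

The next question is how far the bonds have changed. For what comes next, by bond order is meant the Wiberg bond order in the IAO basis, by charge the IAO charge, at B3LYP-D3(BJ)/def2-SVP. At the saddle point the ring holds C3-H6 with a bond order of 0.49 at the transition state, N6-H6 with a bond order of 0.41 and C2-C3 with a bond order of 0.49. The three bonds that only change their order stand at C5-N6 with a bond order of 1.42, C5-C8 with a bond order of 1.27 and C2-C8 with a bond order of 1.38. In terms of progress, the three forming and breaking bonds have made 53% of their change in bond order on average, and the structure has a synchronicity of 0.98 at the transition state. As to the course of the path, along the path the bonds change in one stage. Concerning the place of the saddle point, the blind forecast that the transition state would be central holds: the saddle point is central.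

What remains is the energy. Throughout, the level is ωB97M-V/def2-TZVP//B3LYP-D3(BJ)/def2-SVP in the gas phase and the energies are given in electronic energy, unless something else is named; a barrier is counted from the minimum at the reactant end of the path. The fragmentation has a reaction energy in electronic energy between the minima at the two ends of the path at ωB97M-V/def2-TZVP//B3LYP-D3(BJ)/def2-SVP in the gas phase that comes to 14.6 kcal/mol. The climb to the six-membered saddle point comes out as a barrier of 61.2 kcal/mol in electronic energy above the minimum at the reactant end of the path at ωB97M-V/def2-TZVP//B3LYP-D3(BJ)/def2-SVP in the gas phase. Set against that number, the blind forecast of 38.0 kcal/mol for the barrier in electronic energy above the minimum at the reactant end of the path at ωB97M-V/def2-TZVP//B3LYP-D3(BJ)/def2-SVP in the gas phase lies 23.2 kcal/mol under the calculated value.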